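`C[C:9](=[O:3])[N:7](C)[SiH2:6]C(F)(F)F`

Read the drawing before anything else. In both members silicon Si6 sits on the amide nitrogen N7, which also carries a methyl group, and N7 is bonded to the carbonyl carbon C9, with O3 on C9 and a second methyl group beside it. The step as drawn for the trifluoromethyl member is `C[C:9](=[O:3])[N:7](C)[SiH2:6]C(F)(F)F>>C/[C:9]([O:3][SiH2:6]C(F)(F)F)=[N:7]\C`. Si6-O3 forms and Si6-N7 breaks, C9-O3 drops to a single bond and N7-C9 rises to a double bond. The trifluoromethyl member starts from `C[C:9](=[O:3])[N:7](C)[SiH2:6]C(F)(F)F`, the cyclopentyl member from `C[C:9](=[O:3])[N:7](C)[SiH2:6]C1CCCC1`. The one change is the group on Si6, and that group sits directly on an atom that gains one bond and loses another.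

The forecaster pictured Si6 bound to N7 and O3 at once in the transition state. It reasoned that the energy of this arrangement would depend on how electron-poor the silicon would be. The forecaster argued that the trifluoromethyl group would pull electron density off silicon and make it a stronger acceptor toward the oxygen lone pair. The cyclopentyl group was thought to be a mild donor that would leave silicon less acidic. The forecaster concluded that the trifluoromethyl member would have the lower barrier. It also guessed a figure for the gap between the two barriers.

Energies are given in electronic energy at ωB97M-V/def2-TZVP//B3LYP-D3(BJ)/def2-SVP in the gas phase and a barrier is counted from the minimum at the reactant end of the path, unless something else is named. The blind forecast that the trifluoromethyl member would have the lower barrier holds: the barrier in electronic energy above the minimum at the reactant end of the path at ωB97M-V/def2-TZVP//B3LYP-D3(BJ)/def2-SVP in the gas phase for the trifluoromethyl member, 6.7 kcal/mol, is lower than that for the cyclopentyl member, 13.2 kcal/mol. On the size of the gap, the blind forecast of 4.0 kcal/mol for the gap by which the trifluoromethyl member would lie below the other, both barriers taken in electronic energy above the minimum at the reactant end of the path at ωB97M-V/def2-TZVP//B3LYP-D3(BJ)/def2-SVP in the gas phase, came out 2.5 kcal/mol too small. Stated from one member to the other, the barrier in electronic energy above the minimum at the reactant end of the path at ωB97M-V/def2-TZVP//B3LYP-D3(BJ)/def2-SVP in the gas phase of the trifluoromethyl member lies 6.5 kcal/mol below that of the cyclopentyl member.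

Now each transition state, one bond at a time. For what comes next, charges are IAO charges and bond orders are Wiberg bond orders in the IAO basis, at B3LYP-D3(BJ)/def2-SVP. The varied group stands on Si6. The bond to ask about next is the one forming at that silicon. Si6-O3 at the transition state of the trifluoromethyl member, 1.85 Å, is shorter than that bond at the transition state of the cyclopentyl member, 1.94 Å. Then the bond breaking at the same atom: Si6-N7 at the transition state of the cyclopentyl member, 2.02 Å, is shorter than that bond at the transition state of the trifluoromethyl member, 2.06 Å. Along the path, the transition state of the trifluoromethyl member is late, while the transition state of the cyclopentyl member is central.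

Now the charges on the reacting atoms. The two members are about the same in the charge on Si6, the charge on N7 and the charge on O3, all at the transition state.

Next, the end of the step. The reaction energy in electronic energy between the minima at the two ends of the path at ωB97M-V/def2-TZVP//B3LYP-D3(BJ)/def2-SVP in the gas phase for the cyclopentyl member, 4.8 kcal/mol, and that for the trifluoromethyl member, 4.8 kcal/mol, are about the same.

A second pair of barriers, for later reference. The trifluoromethyl member has a barrier for the trifluoromethyl member of 9.1 kcal/mol in electronic energy above the minimum at the reactant end of the path at B3LYP-D3(BJ)/def2-SVP in the gas phase. The cyclopentyl member has a barrier for the cyclopentyl member of 15.4 kcal/mol in electronic energy above the minimum at the reactant end of the path at B3LYP-D3(BJ)/def2-SVP in the gas phase.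

Does the distance at the transition state go along with the barrier here?

In this pair the lower barrier in electronic energy above the minimum at the reactant end of the path at ωB97M-V/def2-TZVP//B3LYP-D3(BJ)/def2-SVP in the gas phase goes with the shorter Si6-O3 distance at the transition state.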